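Bonds to be made and broken, by atom label, in `C[CH:6](C)[CH:4]=O.CC(C)(N)[NH2:9]>>CC(C)(N)[NH:9][CH:4]=O.C[CH2:6]C`: H9-C6 forms, N9-C4 forms, N9-H9 breaks, C6-C4 breaks. A carbon-hydrogen bond forms, a carbon-nitrogen bond forms, a carbon-carbon bond breaks and a hydrogen-nitrogen bond breaks: this pattern the step shares with the other members of its class, steps that start from two molecules, all from a public data set, all recomputed at one level. Of a structure only the changing bonds, and which of them have an atom in common, decide on membership; 10 non-hydrogen atoms is the largest member's size.

The aldehyde `C[CH:6](C)[CH:4]=O` has four carbons and a branch at C6. Its carbonyl carbon C4 bears the doubly bonded oxygen and one hydrogen, and its third neighbour is C6. C6 bears two methyl groups and one hydrogen besides C4. The geminal diamine `CC(C)(N)[NH2:9]` has one central carbon that carries two methyl groups and two amino groups. N9 is the nitrogen of one of these amino groups; it bears H9, a second hydrogen and the central carbon. Neither molecule carries a formal charge, and neither contains a ring. H9 and N9 belong to the diamine, C4 and C6 to the aldehyde, and each molecule holds one of the bonds that break. At the saddle point the reacting atoms H9, C6, C4 and N9 form a ring of four atoms. The products are two molecules, again free of formal charge. In the formamide `CC(C)(N)[NH:9][CH:4]=O` the new bond N9-C4 joins the nitrogen to the carbonyl carbon: N9 now bears C4, one hydrogen and the central carbon, and C4 bears the oxygen, its hydrogen and N9. In propane, `C[CH2:6]C`, the new bond H9-C6 gives C6 two methyl groups and two hydrogens, H9 among them.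

The two barriers are taken from the separated molecules; one level serves throughout, B3LYP-D3(BJ)/def2-SVP, for geometries and harmonic frequencies too; free energies are for ideal gases at 1 atm each, 298.15 K; in this class two molecules meet at the saddle point. The Gibbs free energy of activation is the electronic barrier plus the changes in zero-point energy and thermal enthalpy, plus the entropy term, which is minus the temperature times the change in entropy. In electronic energy the barrier is 57.8 kcal/mol, in free energy 67.2 kcal/mol: this step's correction comes to +9.4 kcal/mol. At the saddle point the two partners travel and tumble as one body; the free motion that is lost shows in the entropy term, +11.6 kcal/mol by itself. Counted over 88 of the class's steps, the correction has a median of +9.7 kcal/mol; the middle four fifths reach from +8.3 kcal/mol to +11.2 kcal/mol; the step told here lies inside that range. With only the electronic barrier of a further step in hand: add 9.7 kcal/mol, keep 1.5 kcal/mol as margin; at least four of five counted steps lay inside. 57.8 kcal/mol plus 9.7 kcal/mol makes 67.5 kcal/mol; computed: 67.2 kcal/mol; the gap, 0.3 kcal/mol, lies inside the margin. B3LYP-D3(BJ)/def2-SVP puts this step's electronic barrier too low: on the same geometries ωB97M-V/def2-TZVP gives 65.8 kcal/mol.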